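Good morning; two reactions are on the board today, `CC(O)(O)[NH:8][C:12](=O)[CH3:10]>>CC(O)(O)[N:8]=[C:12]=O.[CH4:10]` and `C#[C:11][CH:5](C)[O:2][C:6](N)=O>>C[CH:5]=[O:2].C#[C:11][C:6](N)=O`, and we will call them the first reaction and the second reaction, in that order. Read both with me: left of the arrow stands what goes in, right of the arrow what comes out, and the numbered atoms are the ones whose bonds change.

Take the first reaction. What goes in? The reactant is `[CH3:10][C:12](=O)[NH:8]C(C)(O)O`, an amide. Its nitrogen N8 carries H8 and a carbon bearing a methyl group and two hydroxyl groups. On its other side N8 is joined to the carbonyl carbon C12, and C12 holds the methyl carbon C10. You will find the two hydroxyl groups and the methyl group beside N8 unchanged on both sides of the arrow.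

Now follow H8. N8-H8 breaks. C10-C12 breaks as well, and the methyl group leaves the carbonyl carbon. C10-H8 forms, and N8-C12 rises to a double bond. The reacting atoms N8, H8, C10 and C12 form a ring of four atoms at the transition state. Count the bonds on C12 for yourself: at the start it has a single bond to N8, a double bond to oxygen and a single bond to C10; at the end it has a double bond to N8 and its double bond to oxygen. What stands on the right that was absent on the left? Methane, `[CH4:10]`, which holds C10 and H8, and the isocyanate `CC(O)(O)[N:8]=[C:12]=O`, with its chain of nitrogen, carbon and oxygen joined by double bonds. The hydrogens of the reactant sit on the two methyl groups, on the two hydroxyl oxygens and on N8.

All barriers here stand at ωB97M-V/def2-TZVP on geometries from B3LYP-D3(BJ)/def2-SVP in the gas phase; each barrier is counted from the minimum at the reactant end of the path. Temperature 298.15 K; zero-point and thermal terms from a frequency calculation at B3LYP-D3(BJ)/def2-SVP. The barrier of the first reaction, kind by kind, in kcal/mol: 89.4 (electronic energy), 83.2 (with zero-point energy), 83.6 (enthalpy), 83.0 (free energy, harmonic, 1 atm), 82.9 (free energy, low modes after Grimme, 1 M).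

Turn now to the second reaction, and to its reactant, `C#[C:11][CH:5](C)[O:2][C:6](N)=O`, a carbamate. C5 carries a methyl group, a hydrogen and the alkyne carbon C11, and it is joined through O2 to the carbonyl carbon C6. C6 also bears an amino group. From C11 the triple bond runs out to an end carbon with its hydrogen.

Here the traveller is a carbon. C5-C11 breaks and C6-C11 forms: the alkyne group moves from C5 across to C6. C6-O2 breaks as well, and C5-O2 rises to a double bond. The reacting atoms C5, C11, C6 and O2 form a ring of four atoms at the transition state. Count again: C6 starts with O2, the amino nitrogen and its carbonyl oxygen around it, and it ends with C11, the amino nitrogen and the same carbonyl oxygen. On the right you find acetaldehyde, `C[CH:5]=[O:2]`, with O2 as its carbonyl oxygen, and the amide `C#[C:11][C:6](N)=O`, in which C6 holds the alkyne group directly. The hydrogens of this reactant sit on the methyl group, on C5, on the alkyne end and on the amino group, and each of them stays on its own atom from left to right.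

The second reaction's barrier in kcal/mol: electronic energy 87.8; with zero-point energy 84.6; enthalpy 84.6; free energy (harmonic, 1 atm) 85.2; free energy (low modes after Grimme, 1 M) 84.9. A move of the standard state from 1 atm to 1 M changes neither free-energy barrier: one species goes in and one saddle point comes out in each reaction. What is left of the last step once the standard state is set aside, about -0.1 in the first reaction and about -0.2 kcal/mol in the second, is the low modes' treatment after Grimme.

Go back to the drawings and read them across. Each one has a carbonyl carbon among its four reacting atoms, and each one shows a new double bond where a single bond stood at the start. Each reactant holds nitrogen and oxygen. In one drawing the travelling atom is H8, and it lands on C10. In the other drawing the travelling atom is C11, and it lands on C6. One reactant has hydroxyl groups and the other has a triple bond, and you can see that the two share no molecule on either side of the arrow. Now lay the two drawings next to each other: in the first reaction a hydrogen is among the atoms whose bonds form or break, in the second reaction none is; both start from one molecule and end as more than one; the two are paired because their electronic barriers lie within 5.0 kcal/mol, their heavy atoms within three, they share no molecule and are not of one class. In electronic energy the first reaction's barrier is the higher by 1.6 kcal/mol; in free energy (low modes after Grimme, 1 M) the second reaction's is, by 2.0 kcal/mol: the order has turned round. Zero-point energy gives -3.0, the step to enthalpy +0.4, the step to free energy -1.2 and the last step +0.2 kcal/mol to the first reaction's barrier less the second's; a plus raises the first reaction's barrier against the second's. No other step moves the gap as far as zero-point energy does; in 81 of every 100 pairs of this kind (a hydrogen at the changing bonds in one reaction alone; both from one molecule to more than one) chosen as this one is, computed alike, in which one step leads at all, the same step leads. Adding zero-point energy moves the first reaction's barrier by -6.2 and the second reaction's by -3.2 kcal/mol: the first reaction's step is the lower. N8-H8 sits in the middle of the drawn amide, between the nitrogen that carries C12 and the hydrogen that moves across to C10. The drawings show nine bonds to hydrogen at the start of the first reaction and seven at the start of the second. Above 2,500 cm-1 the first reaction has nine modes in the reactant and eight at the saddle point, the second seven and seven; in both the first count equals the number of bonds to hydrogen atoms; N8-H8, the one bond to hydrogen that breaks in the first reaction, stands beside one such mode that is missing at its saddle point; the second reaction has no bond to hydrogen that breaks and keeps every such mode. The first reaction's zero-point step has -4.9 from the modes above 2,500 cm-1 and -1.3 kcal/mol from all other modes together, the second's -0.7 and -2.5 kcal/mol: the part of the modes above 2,500 cm-1 is the lower in the first reaction. In this pair, as in 82 of 100 of its kind, the lower zero-point step is that of the reaction with a hydrogen among the atoms whose bonds form or break; here every pair of the kind is counted, whichever step leads, and only the two zero-point steps are compared. The modes above 2,500 cm-1 are the stretches of the bonds to hydrogen; in the first reaction the hydrogen whose bond breaks has no such stretch at the saddle point, and that stretch's zero-point energy comes off the barrier; the modes above 2,500 cm-1 put 4.2 kcal/mol between the two zero-point steps, and all other modes together close 1.2 kcal/mol of that gap again.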